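State where the transition state lies on the path of the step `N#Cc1cccc([C:5]#[N+:1][O-:6])c1.C[C:3]#[C:9]Br>>C[c:3]1[c:5](-c2cccc(C#N)c2)[n:1][o:6][c:9]1Br`, how high it stands, and how the forming bonds look along the way.

In the nitrile oxide, C5 carries a benzene ring, and that ring holds a cyano group in the meta position relative to C5. C5 is joined to N1 by a drawn triple bond. N1 bears a formal positive charge, and O6, bonded to N1, bears a formal negative charge. In the alkyne, the drawn triple bond is C3-C9: C3 carries a methyl group and C9 carries a bromine atom. No hydrogen stands on any of these five atoms.

The right side of the arrow shows a five-membered ring. Going round it one meets C3, C5, N1, O6 and C9, and C9 is joined back to C3. The methyl group stays on C3, the benzene ring on C5 and the bromine atom on C9. Three of the ring atoms, C5, N1 and O6, come from the nitrile oxide, and the other two, C3 and C9, come from the alkyne. Two bonds form: C5-C3 joins the carbon bearing the benzene ring to the carbon bearing the methyl group, and O6-C9 joins the oxygen to the carbon bearing the bromine atom. The cyano group stands apart from the five ring atoms and appears unchanged on the right side.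

The step drawn here, read from left to right, is a 1,3-dipolar cycloaddition of a nitrile oxide to an alkyne.

For the energies, what follows is electronic energy at B3LYP-D3(BJ)/def2-SVP in the gas phase, with each barrier counted from the complex of the two partners, wherever nothing else is named. For the bonds, by bond order is meant the Wiberg bond order in the IAO basis, by charge the IAO charge. The path runs in one stage.

Where on the path does the transition state lie? The transition state lies at 23% of the stretch of the path in which the bonds change.

How high does it stand? The calculation gives it a barrier of 22.4 kcal/mol at B3LYP-D3(BJ)/def2-SVP in the gas phase, in electronic energy, above the complex of the two partners. Beside that stands a barrier of 23.5 kcal/mol at ωB97M-V/def2-TZVP//B3LYP-D3(BJ)/def2-SVP in the gas phase, in electronic energy, above the complex of the two partners.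

Is this transition state early or late? Early or late is judged here by the bond orders: on average the two forming bonds have come 19% of their way at the transition state (early under 40%, late over 60%), which makes it early; the place on the way, in per cent of the stretch, is a second measure.

The atoms to look at next are C5 and C3, and with them O6 and C9. At 52% of the stretch of the path in which the bonds change, the electronic energy at B3LYP-D3(BJ)/def2-SVP in the gas phase is 7.5 kcal/mol above the complex of the two partners, with C5-C3 at 1.91 Å (bond order 0.68), O6-C9 at 2.03 Å (0.52).

Again C5-C3 and O6-C9 are the bonds to read. At 96% of that stretch the energy is -52.5 kcal/mol, with C5-C3 at 1.51 Å (bond order 1.13), O6-C9 at 1.49 Å (1.01). The point at 96% of that stretch is not the path's end: its energy stands 20.9 kcal/mol above the minimum at the product end of the path. The step as a whole has a -73.4 kcal/mol reaction energy at B3LYP-D3(BJ)/def2-SVP in the gas phase, in electronic energy, between the minima at the two ends of the path.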